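The forecaster saw the two drawn reactants, the drawn product and the bonds that change. It saw no computed energy, no computed length and no computed bond order. The labelled reaction is `C=C[C:1]#[N+:4][O-:2].COC(=O)[C:5]#[C:6]C(F)(F)F>>C=C[c:1]1[n:4][o:2][c:6](C(F)(F)F)[c:5]1C(=O)OC`. In it, partner A is `C=C[C:1]#[N+:4][O-:2]`, which bears C1, O2 and N4, and partner B is `COC(=O)[C:5]#[C:6]C(F)(F)F`, which bears C5 and C6. Partner A carries a vinyl group on C1, and its chain runs on from C1 through N4 to O2, with a formal positive charge on N4 and a formal negative charge on O2. Partner B has a methyl ester group on C5 and a trifluoromethyl group on C6. C1-C5 forms and O2-C6 forms, so a five-membered ring of one oxygen, one nitrogen and three carbon atoms closes in the product.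

The forecaster reasoned that both groups on the triple bond of partner B pull electron density away from it. It reasoned that the leading interaction would therefore run from the filled orbital of partner A into the empty orbital of partner B. The forecaster mistakenly thought that the carbon end of partner A would have the larger share of that filled orbital, which in a nitrile oxide is largest on the oxygen, and it thought that C5 would have the larger share of the empty one, which is probably also mistaken, as the ester group favours C6. From this it expected the carbon-carbon contact at the saddle point to be the shorter of the two and the carbon-oxygen contact the longer. For the barrier, the forecaster argued that bending the two linear partners would have to be paid for, and that the two groups on partner B should ease the cost. It expected the complex of the two partners to be weakly bound, and it expected the loss of translational and rotational entropy to add to the electronic barrier. The forecaster pictured both new bonds as still long and both partners as only mildly bent, so it expected an early transition state.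

The geometry comes up as the opening question for the calculation. At the saddle point the reacting atoms form a ring of five atoms, and the optimised structure has a C1-C5 distance of 2.30 Å at the transition state. On this carbon-carbon contact, the forecast of 2.20 Å for C1-C5 was 0.10 Å too short, which counts as a hit. The other closing contact is that between oxygen and carbon, for which the same structure shows an O2-C6 distance of 2.18 Å. The forecast of 2.42 Å for O2-C6 was 0.24 Å too long. The guess that the carbon-carbon contact would be the shorter of the two did not hold. For scale, the finished ring has a C1-C5 distance of 1.44 Å at the product end of the path and an O2-C6 distance of 1.33 Å.

How far has the bonding changed at that geometry? A convention is needed here: by bond order is meant the Wiberg bond order in the IAO basis, by charge the IAO charge, at B3LYP-D3(BJ)/def2-SVP. In these terms the bond order of C1-C5 at the transition state, 0.23, and that of O2-C6, 0.23, are about the same. Measured against the whole change along the path, on average the two forming bonds stand at 19% of their change in bond order at the transition state. Within partner A the analysis finds a bond order of 1.42 for N4-O2 and a bond order of 2.11 for C1-N4, and within partner B a bond order of 2.49 for C5-C6. As to the place of the saddle point on the path, the blind forecast that the transition state would be early holds: the saddle point is early.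

The orbital energies of the separate partners can be set side by side, and the gap from the HOMO of partner A to the LUMO of partner B at B3LYP-D3(BJ)/def2-SVP, 4.7 eV, is smaller than the gap from the HOMO of partner B to the LUMO of partner A at B3LYP-D3(BJ)/def2-SVP, 6.8 eV. The movement of charge between the partners is stated directly: partner A has given up 0.10 e of charge at the transition state.

What remains is the height of the barrier, and its convention stands in front: barriers are counted from the complex of the two partners; unless something else is named they are given in free energy (harmonic, 1 atm), in the gas phase, at ωB97M-V/def2-TZVP//B3LYP-D3(BJ)/def2-SVP. The cost of bending is split between the partners, and the electronic distortion energy of partner A at B3LYP-D3(BJ)/def2-SVP in the gas phase, 15.4 kcal/mol, is larger than that of partner B, 9.0 kcal/mol. The full balance is that the 15.4 kcal/mol of electronic energy to distort partner A, the 9.0 kcal/mol of electronic energy to distort partner B and the electronic interaction energy of -18.2 kcal/mol between them add up to the barrier of 6.2 kcal/mol in electronic energy above the separated molecules at B3LYP-D3(BJ)/def2-SVP in the gas phase. The ring closure itself has a reaction energy in free energy (harmonic, 1 atm) between the minima at the two ends of the path at ωB97M-V/def2-TZVP//B3LYP-D3(BJ)/def2-SVP in the gas phase that comes to -75.0 kcal/mol. Two other functionals on the same geometries give a barrier of 16.8 kcal/mol in free energy (harmonic, 1 atm) above the complex of the two partners at PBE0-D3(BJ)/def2-TZVP//B3LYP-D3(BJ)/def2-SVP in the gas phase and a barrier of 18.8 kcal/mol in free energy (harmonic, 1 atm) above the complex of the two partners at M06-2X/6-31G(d)//B3LYP-D3(BJ)/def2-SVP in the gas phase. The reference treatment yields a barrier of 18.3 kcal/mol in free energy (harmonic, 1 atm) above the complex of the two partners at ωB97M-V/def2-TZVP//B3LYP-D3(BJ)/def2-SVP in the gas phase. Against this value, the blind forecast of 17.0 kcal/mol for the barrier in free energy (harmonic, 1 atm) above the complex of the two partners at ωB97M-V/def2-TZVP//B3LYP-D3(BJ)/def2-SVP in the gas phase was 1.3 kcal/mol too low, which counts as a hit.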